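`Cl[C:7]#[N+:6][O-:4].C/[N:5]=[CH:9]/CC(F)(F)F>>C[N:5]1[C:7](Cl)=[N:6][O:4][C@@H:9]1CC(F)(F)F`

`Cl[C:7]#[N+:6][O-:4].C/[N:5]=[CH:9]/CC(F)F>>C[N:5]1[C:7](Cl)=[N:6][O:4][C@@H:9]1CC(F)F`

Read from left to right, both reactions drawn here are of one class: each is a 1,3-dipolar cycloaddition of a nitrile oxide to an imine.

Both the trifluoromethyl member and the difluoromethyl member use the same nitrile oxide, a chain of O4, N6 and C7 with a formal negative charge on O4, a formal positive charge on N6 and a chlorine on C7. C7-N6 is drawn as a triple bond. The second partner in each reaction is an imine: N5 bears a methyl group, N5-C9 is drawn as a double bond, and C9 bears a hydrogen and a side chain. Two bonds form in each reaction: C7-N5 and O4-C9. N5-C9 drops to a single bond, and C7-N6 stands as a double bond in the product. Every atom of both partners stays in the product. The one group that is changed lies at the end of the side chain: a methylene carbon joined to C9 carries the trifluoromethyl group in the trifluoromethyl member and the difluoromethyl group in the difluoromethyl member. This group sits on no reacting atom and next to none: its carbon stands two bonds from C9. Each product is a ring of five atoms, N5, C7, N6, O4 and C9, with the chlorine on C7, the methyl group on N5 and the side chain on C9.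

One set of geometries, from B3LYP-D3(BJ)/def2-SVP, serves both levels; every barrier below is an electronic energy in the gas phase; the zero of both barriers is the separated molecules; which barrier is the lower is said only for gaps over 1.0 kcal/mol.

At M06-2X/def2-TZVP one finds a barrier of 10.1 kcal/mol for the trifluoromethyl member and of 8.4 kcal/mol for the difluoromethyl member: the difluoromethyl member has the lower one, by 1.7 kcal/mol.

The trifluoromethyl member comes to a barrier of 7.6 kcal/mol at ωB97M-V/def2-TZVP, the difluoromethyl member to one of 6.2 kcal/mol: the two lie 1.4 kcal/mol apart, and the difluoromethyl member has the lower barrier.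

The trifluoromethyl member's barrier moves by -2.5 kcal/mol from M06-2X/def2-TZVP to ωB97M-V/def2-TZVP, the difluoromethyl member's by -2.2 kcal/mol; the gap, the difluoromethyl member's barrier less the trifluoromethyl member's, goes from -1.7 kcal/mol to -1.4 kcal/mol: a move of 0.3 kcal/mol.

Among 79 counted pairs that 66 reactions of the class form, a barrier's move has a median size of 2.6 kcal/mol, a gap's move one of 0.7 kcal/mol, and eight of ten gaps move by no more than 1.0 kcal/mol; counted over the 63 pairs whose gap is called at M06-2X/def2-TZVP: the same order at ωB97M-V/def2-TZVP in 55, the other order in none, too close to call in 8; the count holds this pair too.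

If a further pair of this class is in question, the gap at ωB97M-V/def2-TZVP is estimated as the gap at M06-2X/def2-TZVP, plus or minus 1.0 kcal/mol in eight cases of ten; against a gap's 0.7 kcal/mol, a barrier's own median move is 2.6 kcal/mol: twice as much or more; these numbers leave aside how near either level comes to the truth.

Here the gap moves by 0.3 kcal/mol and so lies within the 1.0 kcal/mol that eight of ten keep; the order of the two holds, with the difluoromethyl member the lower at M06-2X/def2-TZVP as at ωB97M-V/def2-TZVP.

How often such an estimate holds was counted on some computed cases of the class; for further cases it may hold less often.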